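`CC(=O)OC[C@@H:4](C)[c:3]1[n:7][o:9][c:8](=O)[o:5]1>>CC(=O)OC[C@@H:4](C)[N:7]=[C:3]=[O:5].O=[C:8]=[O:9]`

`CC[C@@H:4](C)[c:3]1[n:7][o:9][c:8](=O)[o:5]1>>CC[C@@H:4](C)[N:7]=[C:3]=[O:5].O=[C:8]=[O:9]`

Each of the two reactions drawn here, read from left to right, is a loss of carbon dioxide from a dioxazolone to an isocyanate (the Lossen type).

The single change between the two structures is the group on C4: the acetoxymethyl member carries an acetoxymethyl group there, the ethyl member an ethyl group. Besides that group, C4 bears a methyl group, a hydrogen and the ring carbon C3. Each reactant holds a five-membered ring of two carbons, two oxygens and one nitrogen. Around this ring run C3, N7, O9, C8 and O5, and C8 also carries a carbonyl oxygen outside the ring. In both reactions one bond forms, C4-N7, and three break: C4-C3, N7-O9 and C8-O5. C4 passes from C3 to N7, and the ring opens into two fragments. C3-O5 rises to a double bond, and O9-C8 rises to a double bond as well. The changed group stands directly on an atom at which one bond forms and another breaks, on C4. The products of each reaction are carbon dioxide, built from C8, O9 and the carbonyl oxygen, and an isocyanate in which N7, C3 and O5 form a chain on C4, with the changed group still in its place there.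

The numbers compared are electronic energies at B3LYP-D3(BJ)/def2-SVP; the two barriers have one kind of zero: the reactant at its lowest located minimum; one set of geometries, from the gas phase, serves both media; at 1.0 kcal/mol or less a gap counts as too close to call.

In the gas phase, the acetoxymethyl member has a barrier of 37.9 kcal/mol and the ethyl member one of 36.8 kcal/mol; between the two lies a gap of 1.1 kcal/mol, the ethyl member being the lower.

In a conductor-like polarizable continuum model of toluene one finds a barrier of 38.6 kcal/mol for the acetoxymethyl member and of 37.3 kcal/mol for the ethyl member; the ethyl member's is the lower by 1.3 kcal/mol.

Between the gas phase and the conductor-like model of toluene the two barriers move by +0.7 kcal/mol (the acetoxymethyl member) and +0.5 kcal/mol (the ethyl member); the gap between the two, counted as the ethyl member's barrier less the acetoxymethyl member's, changes from -1.1 kcal/mol to -1.3 kcal/mol, by 0.2 kcal/mol.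

Over 269 counted pairs, made of 190 reactions of this class, the median size of a barrier's move is 0.4 kcal/mol, that of a gap's move 0.2 kcal/mol; 0.5 kcal/mol or less holds for eight of ten gaps; of the 63 pairs whose gap is called in the gas phase, the order is kept in the conductor-like model of toluene by 54, turned round by none and too close to call for 9; the count holds this pair too.

Turning to a further pair of the class, the gap in the gas phase stands for the gap in the conductor-like model of toluene, give or take 0.5 kcal/mol in eight cases of ten; against a gap's 0.2 kcal/mol, a barrier's own median move is 0.4 kcal/mol: twice as much or more; how true the continuum model is lies outside these numbers.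

This pair's gap moves by 0.2 kcal/mol, within the 0.5 kcal/mol that eight of ten keep; the order of the two holds, with the ethyl member the lower in the gas phase as in the conductor-like model of toluene.

How often such an estimate holds was counted on some computed cases of the class; for further cases it may hold less often.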